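On seeing `C1CCC(C[S:6][O:9][CH2:2][C:5]#[CH:7])C1>>C1CCC(C[S@:6]([CH:7]=[C:5]=[CH2:2])=[O:9])C1`, the forecaster pictured one cyclic transition state in which every bond change would take place. As drawn, from left to right, this step is a [2,3]-sigmatropic rearrangement of a propargylic sulfenate to an allenyl sulfoxide.

Read from the left side of the drawing, the cyclopentylmethyl group stands on S6, S6 is joined to O9, O9 is joined to the methylene carbon C2, and C2 is joined to C5, which carries the triple bond to the terminal carbon C7. On the right side, S6 carries C7 and a double bond to O9, while C7, C5 and C2 make up the allene. C7 keeps its single hydrogen and C2 keeps its two. The five-membered carbon ring of the substituent is drawn alike on both sides. So C7-S6 forms and C2-O9 breaks in the same step, while C5-C2 rises to a double bond and C7-C5 drops to a double bond. The reacting atoms S6, O9, C2, C5 and C7 make up the ring of five atoms at the transition state.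

The forecaster argued that the sulfenate linkage would be fragile and the sulfoxide strongly stabilised. It reasoned that the allene would carry a limited penalty relative to the alkyne. The forecaster inferred a strong driving force. The forecaster judged the cyclopentylmethyl group a plain alkyl substituent that would neither help nor hinder the process. It concluded that the free energy barrier would be one the step could pass readily. At the transition state the forecaster expected C2-O9 to be stretched but not yet broken. C7-S6 should still be long, since sulfur would form long bonds and attack on an alkyne carbon should begin at wide separation. The forecaster reasoned that a strongly downhill step should have a transition state resembling the reactant. It concluded that the transition state would be early.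

The calculation takes up each of these quantities in turn, and the first question is how high the step stands. For the energies, barriers are counted from the minimum at the reactant end of the path; unless something else is named they are given in free energy (harmonic, 1 M), in the gas phase, at ωB97M-V/def2-TZVP//B3LYP-D3(BJ)/def2-SVP. Keeping the structures of the saddle point and of the minima on both sides as B3LYP-D3(BJ)/def2-SVP gave them, the barrier in free energy (harmonic, 1 M) above the minimum at the reactant end of the path in the gas phase is 21.7 kcal/mol at B3LYP-D3(BJ)/def2-SVP, 19.7 kcal/mol at B3LYP-D3(BJ)/6-31G(d), 25.6 kcal/mol at ωB97X-D/6-311+G(d,p), 22.1 kcal/mol at ωB97X-D/def2-TZVP and 22.5 kcal/mol at ωB97M-V/def2-TZVP. The blind forecast of 17.0 kcal/mol for the barrier in free energy (harmonic, 1 M) above the minimum at the reactant end of the path at ωB97M-V/def2-TZVP//B3LYP-D3(BJ)/def2-SVP in the gas phase came out 5.5 kcal/mol too low. The two ends of the path are separated by a -4.3 kcal/mol reaction energy in free energy (harmonic, 1 M) between the minima at the two ends of the path at ωB97M-V/def2-TZVP//B3LYP-D3(BJ)/def2-SVP in the gas phase.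

Next comes the surrounding medium. Going from the gas phase to the SMD (solvation model based on density) continuum model of acetonitrile at B3LYP-D3(BJ)/def2-SVP, in electronic energy, moves the barrier, counted from the reactant at its lowest located minimum, by 1.0 kcal/mol, which counts as about the same. Going from the gas phase to the SMD (solvation model based on density) continuum model of toluene at B3LYP-D3(BJ)/def2-SVP, in electronic energy, moves the barrier, counted from the reactant at its lowest located minimum, by 0.7 kcal/mol, which counts as about the same.

What remains is how the structure at the top of the climb is built, and two bonds carry the drawn change. The bond to be broken shows C2-O9 measuring 1.42 Å at the reactant end of the path and then C2-O9 measuring 1.86 Å at the transition state. The forecast of 1.98 Å for C2-O9 came out 0.12 Å too long, which counts as a hit. The bond to be made has two values to set side by side, C7-S6 measuring 1.83 Å at the product end of the path and C7-S6 measuring 2.27 Å at the transition state. The forecast of 2.48 Å for C7-S6 came out 0.21 Å too long.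

Lengths alone leave open how each bond stands in electronic terms, and for that question the bond orders are of Wiberg's kind, in the IAO basis and the charges are IAO charges, at B3LYP-D3(BJ)/def2-SVP. For the two bonds drawn as forming and breaking, the structure carries C7-S6 with a bond order of 0.43 at the transition state and C2-O9 with a bond order of 0.50. Among the remaining bonds of the reacting ring stand C5-C2 with a bond order of 1.40, O9-S6 with a bond order of 1.11 and C7-C5 with a bond order of 2.35. The sulfur pairs S6 with a charge of 0.32 e at the reactant end of the path with S6 with a charge of 0.68 e at the transition state. The oxygen pairs O9 with a charge of -0.50 e at the reactant end of the path with O9 with a charge of -0.65 e at the transition state. Along the path the bonds change in one stage.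

The last matter is the position of the transition state on the path. C7-S6 has made 52% of its change in bond order at the transition state, and C2-O9 has made 48% of its change in bond order. On average the two forming and breaking bonds stand at 50% of their change in bond order, alongside a synchronicity of 0.96 at the transition state. The blind forecast that the transition state would be early does not hold: this is a central transition state.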